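`COC(=O)N[C:1](COC/[CH:4]=[CH:7]/[CH:3]=[CH2:6])=[CH2:8]`

In the reactant as drawn, C1 bears the nitrogen of a methyl carbamate and a methylene group that leads through an ether oxygen and a second methylene group to C4. C1 is double-bonded to C8, a methylene end that carries no further group. C4 is the tethered end of the diene C4-C7-C3-C6, and C6 is its bare methylene end. The reaction is written as `COC(=O)N[C:1](COC/[CH:4]=[CH:7]/[CH:3]=[CH2:6])=[CH2:8]>>COC(=O)N[C@:1]12COC[C@@H:4]1[CH:7]=[CH:3][CH2:6][CH2:8]2`. The step drawn here, read from left to right, is an intramolecular Diels-Alder reaction. Two bonds form in it, C4-C1 and C6-C8. In the product, C4-C1 closes a five-membered ring that contains the ether oxygen, and C6-C8 closes a six-membered carbocycle; the two rings share C1 and C4, and the nitrogen stays on C1. C3-C7 rises to a double bond, while C6-C3, C7-C4 and C8-C1 each drop to a single bond. The calculation locates a saddle point of trans shape for this step.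

How high is that saddle point above the reactant, and how far below the reactant does the product lie? What number does each level assign to these two quantities? This discussion concerns one saddle point and the minima on both sides of it, and it ranks no level.

The level is B3LYP-D3(BJ)/def2-SVP in the gas phase and the energies are given in electronic energy, unless something else is named; a barrier is counted from the reactant at its lowest located minimum. The saddle point and both minima were optimised at B3LYP-D3(BJ)/def2-SVP, and each other level is a single point on those geometries. For this step the calculation finds a barrier of 21.5 kcal/mol in electronic energy above the reactant at its lowest located minimum at B3LYP-D3(BJ)/def2-SVP in the gas phase. Between its two sides stands a reaction energy in electronic energy between the separate, relaxed molecules of the two sides at B3LYP-D3(BJ)/def2-SVP in the gas phase that comes to -27.4 kcal/mol.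

What does another basis set give with the same functional and dispersion term? The calculation yields a barrier of 24.5 kcal/mol in electronic energy above the reactant at its lowest located minimum at B3LYP-D3(BJ)/def2-TZVP//B3LYP-D3(BJ)/def2-SVP in the gas phase. The step has a reaction energy in electronic energy between the separate, relaxed molecules of the two sides at B3LYP-D3(BJ)/def2-TZVP//B3LYP-D3(BJ)/def2-SVP in the gas phase that comes to -22.1 kcal/mol. Set against B3LYP-D3(BJ)/def2-SVP, B3LYP-D3(BJ)/def2-TZVP//B3LYP-D3(BJ)/def2-SVP raises the barrier, counted from the reactant at its lowest located minimum, by 2.9 kcal/mol, both in electronic energy in the gas phase.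

The next level departs from the geometry's own in two respects, its basis set and the absence of the dispersion term. For the same saddle point it assigns a barrier of 29.6 kcal/mol in electronic energy above the reactant at its lowest located minimum at B3LYP/6-31G(d)//B3LYP-D3(BJ)/def2-SVP in the gas phase. The two sides are separated by a reaction energy in electronic energy between the separate, relaxed molecules of the two sides at B3LYP/6-31G(d)//B3LYP-D3(BJ)/def2-SVP in the gas phase that comes to -21.5 kcal/mol. Set against B3LYP-D3(BJ)/def2-SVP, B3LYP/6-31G(d)//B3LYP-D3(BJ)/def2-SVP raises the barrier, counted from the reactant at its lowest located minimum, by 8.1 kcal/mol, both in electronic energy in the gas phase.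

The last level keeps that basis set and takes another functional. What does it assign to the same structures? The step has a barrier of 23.8 kcal/mol in electronic energy above the reactant at its lowest located minimum at M06-2X/6-31G(d)//B3LYP-D3(BJ)/def2-SVP in the gas phase. Its two sides stand apart by a reaction energy in electronic energy between the separate, relaxed molecules of the two sides at M06-2X/6-31G(d)//B3LYP-D3(BJ)/def2-SVP in the gas phase that comes to -33.8 kcal/mol. Set against B3LYP-D3(BJ)/def2-SVP, M06-2X/6-31G(d)//B3LYP-D3(BJ)/def2-SVP raises the barrier, counted from the reactant at its lowest located minimum, by 2.3 kcal/mol, both in electronic energy in the gas phase. Outside that comparison, ωB97M-V/def2-TZVP gives this step a barrier of 26.6 kcal/mol and a reaction energy of -32.6 kcal/mol on the same geometries.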